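Student: Which bonds change in this step, and where on its path does the energy peak?

Tutor: Let us begin with what the drawing gives us, the reactant `C[C:9](C)(/[CH:6]=[CH:3]/c1cc(F)cc(F)c1)[O:7][C:5]#[N:4]`. C9 carries two methyl groups and O7, and it is also joined to C6. O7 in turn holds the cyano group, with C5 triply bonded to N4. C6 carries one hydrogen and is double bonded to C3, and C3 carries one hydrogen and a phenyl ring with two fluorine atoms on it.

The whole step, as drawn, is `C[C:9](C)(/[CH:6]=[CH:3]/c1cc(F)cc(F)c1)[O:7][C:5]#[N:4]>>C[C:9](C)=[CH:6][C@H:3](c1cc(F)cc(F)c1)[N:4]=[C:5]=[O:7]`. On the right-hand side, N4 sits on C3, C5 stands between N4 and O7 with a double bond to each, and C9 is double bonded to C6. The two methyl groups and the ring stay where they are, on C9 and on C3. Compare the two sides and the changes can be listed. N4-C3 forms and O7-C9 breaks. C5-O7 rises to a double bond, C9-C6 rises to a double bond, and C6-C3 drops to a single bond. N4-C5 goes from a triple bond to a double bond in the drawing. As drawn, from left to right, this step is a [3,3]-sigmatropic rearrangement of an allylic cyanate or thiocyanate to an isocyanate or isothiocyanate. At the transition state the reacting atoms form a ring of six atoms: C3, C6, C9, O7, C5 and N4.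

Now the path itself, read from the reactant end. The setting, unless another is named: electronic energy, B3LYP-D3(BJ)/def2-SVP, the gas phase, with a barrier measured from the minimum at the reactant end of the path. Bond orders are Wiberg bond orders in the IAO basis. The path runs in one stage.

Keep your eye on two bonds throughout, N4-C3 and O7-C9. The point at 2% of the stretch of the path in which the bonds change has an electronic energy at B3LYP-D3(BJ)/def2-SVP in the gas phase of 4.3 kcal/mol above the minimum at the reactant end of the path, with 2.87 Å for N4-C3 (bond order 0.02), 1.61 Å for O7-C9 (0.69).

Where does the transition state lie? The transition state comes at 34% of the stretch of the path in which the bonds change. How high does it stand? The calculation gives a barrier of 9.5 kcal/mol at B3LYP-D3(BJ)/def2-SVP in the gas phase, in electronic energy, above the minimum at the reactant end of the path. Beside that value stands a barrier of 15.7 kcal/mol at ωB97M-V/def2-TZVP//B3LYP-D3(BJ)/def2-SVP in the gas phase, in electronic energy, above the minimum at the reactant end of the path.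

Now look again at N4-C3 and O7-C9 at the transition state. The point at 34% of the stretch of the path in which the bonds change has an electronic energy at B3LYP-D3(BJ)/def2-SVP in the gas phase of 9.5 kcal/mol above the minimum at the reactant end of the path, with 2.57 Å for N4-C3 (bond order 0.13), 2.18 Å for O7-C9 (0.23). From the point at 34% of that stretch the energy has 34.4 kcal/mol yet to fall to the minimum at the product end of the path. The step has a -24.9 kcal/mol reaction energy at B3LYP-D3(BJ)/def2-SVP in the gas phase, in electronic energy, between the minima at the two ends of the path.

Do N4-C3 and O7-C9 change together, or one after the other? Along the path N4-C3 lags behind O7-C9. How far along the stretch does each bond reach the midpoint of its change? O7-C9 has made half of its change by 21% of the stretch of the path in which the bonds change, and N4-C3 has made half of its change by 72% of that stretch.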